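How high is the barrier for this step, and what do the moving bonds look like at the transition state?

Start with the drawing: `OC(c1c(O)c2c(-c3c(NCC2)cc2c(c3)cc(n2C)CNC)[nH:1][c:8]1=[O:7])=O.[OH2:3]>>N1c2c(-c3c(c(O)c([c:8]([OH:7])[n:1]3)C(=O)O)CC1)cc1c(c2)n(C)c(c1)CNC.[OH2:3]`. On the left, N1 carries H1, C8 beside it carries O7 as a carbonyl group, and a water molecule holds H3 on O3. On the right, N1 has lost H1, O7 carries the former H3, and the water holds the former H1 on O3. So O7-H3 forms and H1-O3 forms, while N1-H1 and H3-O3 break. C8-O7 becomes single.

As drawn, the step is a proton shift from a nitrogen to the oxygen of the carbonyl group beside it, with water carrying the proton.

Let us first reason as somebody without a computer would. The forecaster had the drawings, the bonds that change, the method and the questions, but no number. The forecaster pictured the water as a bridge across the amide unit. Both protons should move in one concerted event. The forecaster thought the neighbouring carboxylic acid would make a weak contact with O7. That contact should make O7 a somewhat weaker base and raise the barrier slightly. The aryl group next to N1 and the ring hydroxyl group should partly offset this by pushing density into the ring. The forecaster assumed that no binding penalty would count. The forecaster expected the loss of zero-point energy in the stretches of the two moving protons to lower the electronic barrier. It reasoned that the tightening of the cyclic arrangement would add some of that back through entropy.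

For the transition state, the forecaster expected both protons to be shared, with nearly synchronous motion. It reasoned that O7 would be the better proton acceptor and that the new bond to H3 would be strong. It expected H3 to sit slightly past the midpoint towards O7. The breaking bond should be slightly longer than the forming one.

Now to the calculation.

The structures and energies rest on OrbMol v2, which is a neural network potential. The potential imitates ωB97M-V with def2-TZVPD. The electronic energies were corrected by a small network trained on related steps at the potential's target DFT level.

A word on convention: barriers count from the complex of the two partners, in gas-phase free energy (low modes treated after Grimme, at 298 K and 1 atm).

The two sides are set apart by an energy of reaction of 4.2 kcal/mol, from start to end of the path, with the products still together as one complex. For the step itself, the calculation arrives at a barrier of 13.4 kcal/mol. The blind forecast of 14.0 kcal/mol for the barrier lies 0.6 kcal/mol over the calculated value. The barrier is counted from one arrangement and conformer of the partners, and a lower one is not ruled out.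

Next come the bonds around H1. On N1-H1 the optimised structures have N1-H1 of length 1.02 Å at the path's start, against an N1-H1 distance of 1.25 Å in the transition state. On the water side, the computed geometries have an H1-O3 distance of 1.25 Å in the transition state, against an H1-O3 distance of 0.98 Å at the path's product end.

Bond orders add a second view of the same structures. Wiberg bond orders were taken from GFN2-xTB. Around H1 the saddle point has a bond order of 0.45 for N1-H1 in the transition structure and a bond order of 0.42 for H1-O3. Around H3 it has a bond order of 0.48 for O7-H3 and a bond order of 0.37 for H3-O3. The carbonyl bond comes out with a bond order of 1.33 for C8-O7.

That leaves the two lengths at H3. For the bond to the carbonyl oxygen, the calculation sets an O7-H3 distance of 0.98 Å at the product end beside O7-H3 measuring 1.16 Å in the transition state. The forecast of 1.19 Å for O7-H3 is 0.03 Å longer than the calculated value. O7-H3 at the saddle, 1.16 Å, is shorter than H1-O3, 1.25 Å. The bond within the water measures an H3-O3 distance of 0.98 Å at the path's start, opposite an H3-O3 distance of 1.27 Å in the transition state. The guess of 1.23 Å for H3-O3 is 0.04 Å shorter than the calculated value. The correction enters the electronic energy only, and the thermal terms are the potential's own.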